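`COC(=O)[C:3](/[CH:7]=[N:4]/c1c(F)c(F)c(F)c(F)c1F)=[N+:6]=[N-:5]`

Note to self, groups on the reacting atoms: C3 carries the methyl ester, joined through its carbonyl carbon, and the diazo group, and its third neighbour is C7. C7 is the imine carbon, with one hydrogen and a double bond to N4, and N4 carries the pentafluorophenyl ring. That ring has fluorine on all five of its remaining carbons, so both carbons flanking the one bound to N4 bear fluorine. The step as drawn is `COC(=O)[C:3](/[CH:7]=[N:4]/c1c(F)c(F)c(F)c(F)c1F)=[N+:6]=[N-:5]>>COC(=O)[c:3]1[cH:7][n:4](-c2c(F)c(F)c(F)c(F)c2F)[n:5][n:6]1`. The step drawn here, read from left to right, is a ring closure of an alpha-diazoimine to a 1,2,3-triazole.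

The diazo unit runs from C3 through N6 to N5. N6 is drawn with the formal positive charge and N5, at the end, with the formal negative charge. Reading along the skeleton gives an open chain of five atoms, N5, N6, C3, C7, N4, with the terminal diazo nitrogen at one end and the imine nitrogen at the other. Those two ends are the atoms that join: N4-N5 forms, and it is the one new bond drawn in the step. C7-C3, a single bond in the reactant, rises to a double bond when the ring is written with localised bonds. N4-C7 drops to a single bond, as does C3-N6. N6-N5 links the same two nitrogens on both sides of the arrow. The product is a five-membered ring of two carbons and three nitrogens, with no formal charges. N4 now bears the pentafluorophenyl ring, C7 and N5 as its three neighbours, while N5 and N6 carry no substituent.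

Counted from the reactant at its lowest located minimum: electronic energies, gas phase, geometries from B3LYP-D3(BJ)/def2-SVP throughout. Between B3LYP-D3(BJ)/def2-SVP and ωB97M-V/def2-TZVP this step's barrier moves by +2.6 kcal/mol: from 7.7 kcal/mol to 10.3 kcal/mol. Among the 64 steps of its class computed alike the median move is +1.9 kcal/mol; between +0.4 kcal/mol and +2.6 kcal/mol lie eight of ten: this step lies at the upper edge of that span. The barrier at B3LYP-D3(BJ)/def2-SVP with the class's median added came within 1.5 kcal/mol of the barrier at ωB97M-V/def2-TZVP in eight of ten or more of these steps: allow for as much on a next step of the class. On this step itself 7.7 kcal/mol with the median added gives 9.6 kcal/mol, 0.7 kcal/mol from the 10.3 kcal/mol at ωB97M-V/def2-TZVP: within that allowance.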